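In `[CH:9]#[N+:2][CH2-:5].C[C:8](C(F)(F)F)=[CH2:3]>>C[C@:8]1(C(F)(F)F)[CH:9]=[N:2][CH2:5][CH2:3]1`, the bonds to be made are C9-C8 and C5-C3, and none is broken outright. The step drawn here, read from left to right, is a 1,3-dipolar cycloaddition of a nitrile ylide to an alkene. On the left stands the nitrile ylide `[CH:9]#[N+:2][CH2-:5]`. Its C9 is a carbon carrying one hydrogen, joined by a triple bond to N2, which bears the formal positive charge; N2 is in turn joined to C5, a methylene carbon with the formal negative charge. Its partner is the alkene `[CH2:3]=[C:8](C)C(F)(F)F`, whose double bond runs from C8 to the methylene carbon C3. C8 carries a methyl group and a trifluoromethyl group. On the right stands one molecule, `C[C@:8]1(C(F)(F)F)[CH:9]=[N:2][CH2:5][CH2:3]1`, with a five-membered ring of C8, C9, N2, C5 and C3 that has nitrogen as its one heteroatom. The new bond C9-C8 joins the hydrogen-bearing end of the ylide to the substituted alkene carbon, and the new bond C5-C3 joins the methylene end of the ylide to the methylene carbon of the alkene. C8-C3 drops to a single bond. The triple bond between carbon and nitrogen is a double bond on the product side, and the formal charges of the ylide are gone. C8 has four different neighbours in the ring product and is drawn with one defined configuration. By reaction energy is meant the difference between the separate, relaxed molecules of the two sides; electronic energies in the gas phase are used throughout; the geometries come from B3LYP-D3(BJ)/def2-SVP and stay the same at both levels. The reaction energy of this step is -73.6 kcal/mol at M06-2X/def2-TZVP, -76.9 kcal/mol at ωB97M-V/def2-TZVP, a shift of -3.3 kcal/mol. Within the class, over 262 counted steps, shifts run from -4.3 kcal/mol to -3.4 kcal/mol in eight cases of ten, with a median of -3.8 kcal/mol; this step is among those counted and lies over that span. For a further step in this class, the class's rule gives its reaction energy at ωB97M-V/def2-TZVP as the one at M06-2X/def2-TZVP less 3.8 kcal/mol, allowing 0.5 kcal/mol (how far the span above reaches from its median); that margin is on the change of level alone. This step by the rule: -73.6 kcal/mol less 3.8 kcal/mol comes to -77.4 kcal/mol, against -76.9 kcal/mol at ωB97M-V/def2-TZVP; 0.5 kcal/mol apart, inside the margin; a step beyond the span's end nearer the median can still lie inside the margin, which is the span's longer side.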